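The forecaster in this case had the drawn structures, the bonds that change, the level and the medium; it had no number from the calculation. The reaction as drawn is `C[CH2:6][C@@H:7](O)[C:5](C)(C)[CH:9]=O>>C[C:5](C)=[CH:7]O.C[CH2:6][CH:9]=O`. In the reactant, C5 carries two methyl groups and is bonded to C7 and to the aldehyde carbon C9, while C7 carries the hydroxyl group and the ethyl group to which C6 belongs. Across the step, C6 leaves C7 and becomes bonded to C9, C5-C9 breaks, and C5-C7 rises to a double bond. The reacting atoms C5, C7, C6 and C9 form a ring of four atoms at the transition state.

The forecaster pictured C6 sliding sideways from C7 to C9 across that ring. The forecaster reasoned that no hydrogen would move. It judged an alkyl shift coupled to skeletal cleavage to be thermally very unfavourable. The forecaster thought that the two methyl groups on C5 and the hydroxyl group on C7 should help only in part. The forecaster argued that an enol and an aldehyde should lie above the intact reactant, and that the transition state should therefore be central. It pictured C6 placed almost evenly between C7 and C9, and it expected both partial bonds to be stretched to much the same extent.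

Energies now enter, and barriers are counted from the minimum at the reactant end of the path; unless something else is named they are given in electronic energy, in the gas phase, at ωB97M-V/def2-TZVP//B3LYP-D3(BJ)/def2-SVP. On the geometries optimised at B3LYP-D3(BJ)/def2-SVP, the saddle point's and those of the minima on both sides, the barrier in electronic energy above the minimum at the reactant end of the path in the gas phase comes to 75.7 kcal/mol at B3LYP-D3(BJ)/def2-SVP, 79.1 kcal/mol at M06-2X/def2-TZVP and 79.9 kcal/mol at ωB97M-V/def2-TZVP. The blind forecast of 68.0 kcal/mol for the barrier in electronic energy above the minimum at the reactant end of the path at ωB97M-V/def2-TZVP//B3LYP-D3(BJ)/def2-SVP in the gas phase lies 11.9 kcal/mol under the calculated value. The step as a whole carries a reaction energy of 14.6 kcal/mol in electronic energy between the minima at the two ends of the path at ωB97M-V/def2-TZVP//B3LYP-D3(BJ)/def2-SVP in the gas phase.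

Now the geometry. One of the two bonds that break runs from C7-C6 measuring 1.54 Å at the reactant end of the path to C7-C6 measuring 2.37 Å at the transition state. The forecast of 2.15 Å for C7-C6 is 0.22 Å shorter than the calculated value. The bond that forms has as its target C6-C9 measuring 1.51 Å at the product end of the path, and the optimised structure holds C6-C9 measuring 1.92 Å at the transition state. For this distance, the forecast of 2.10 Å for C6-C9 is 0.18 Å longer than the calculated value. The other bond that breaks runs from C5-C9 measuring 1.53 Å at the reactant end of the path to C5-C9 measuring 1.66 Å at the transition state.

What remains is the look of the transition state. The path has a single stage. For the degree of change in each bond, by bond order is meant the Wiberg bond order in the IAO basis, by charge the IAO charge, at B3LYP-D3(BJ)/def2-SVP. Between the two carbons of the enol, the optimised structure has a C5-C7 bond order of 1.10 at the transition state. The migrating carbon carries -0.25 e on C6 at the reactant end of the path and then -0.33 e on C6 at the transition state. C7-C6 has made 76% of its change in bond order, and C6-C9 has made 55% of its change in bond order. C5-C9 has made 24% of its change in bond order. Along the path C7-C6 changes before C5-C9, and along the path C5-C9 lags behind C6-C9. On average the three forming and breaking bonds stand at 52% of their change in bond order at the transition state. The blind forecast that the transition state would be central holds: the transition state is central.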